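Question: how does the addition of `CSC=C=O` to `C1=CC1` run along its path, where does the transition state lie, and how high is the barrier?

Start with the drawn structures. In `CS[CH:9]=[C:2]=O` the carbon C2 carries the oxygen and is doubly bonded to C9. C9 bears one hydrogen and the methylthio group. In `C1[CH:7]=[CH:4]1` the carbons C7 and C4 share the double bond of a three-membered ring, and both are joined to the one methylene carbon. The product `CS[C@@H:9]1[C:2](=O)[C@H:7]2C[C@@H:4]12` contains a four-membered ring fused onto the three-membered one. To get there, C2-C7 forms and C9-C4 forms. C9-C2 drops to a single bond, and C7-C4 drops to a single bond.

What would one expect from these structures alone? The forecaster reasoned that the oxygen-bearing carbon of the ketene is its electrophilic site and would meet the alkene first. It reasoned that the sulfur-bearing end must twist into place and would therefore close its bond in a second, easier stage. One transition state was expected, with a path in two distinct stages. The forecaster thought that the methylthio group would steady the charge building up on the ketene part and would keep its own carbon from bonding soon. The ring alkene was expected to donate readily and to profit from giving up its double bond, so the barrier should be moderate. The forecaster pictured a transition state in a middle position, with one new bond partly made and the other still long.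

Now the calculation. Two conventions come beforehand: bond orders are Wiberg bond orders in the IAO basis, and barriers are counted from the complex of the two partners; unless something else is named they are given in electronic energy, in the gas phase, at B3LYP-D3(BJ)/def2-SVP.

The top of the path is the place to begin. The calculation finds a barrier of 15.2 kcal/mol in electronic energy above the complex of the two partners at B3LYP-D3(BJ)/def2-SVP in the gas phase. On the same geometry the second method yields a barrier of 20.9 kcal/mol in electronic energy above the complex of the two partners at ωB97M-V/def2-TZVP//B3LYP-D3(BJ)/def2-SVP in the gas phase. On the height, the blind forecast of 12.0 kcal/mol for the barrier in electronic energy above the complex of the two partners at B3LYP-D3(BJ)/def2-SVP in the gas phase came out 3.2 kcal/mol too low. The blind forecast that the transition state would be central does not hold: judged by how far the bond changes have come, the transition state is early.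

Beyond the top, look at the two new bonds side by side near the middle of the stretch: 51% into the stretch of the path in which the bonds change, the electronic energy at B3LYP-D3(BJ)/def2-SVP in the gas phase stands at 4.5 kcal/mol above the complex of the two partners; C9-C4 is 2.60 Å long (bond order 0.39), C2-C7 is 1.53 Å long (0.90). Regarding the sequence of the two bonds, the blind forecast that C2-C7 would change before C9-C4 along the path holds: along the path C9-C4 lags behind C2-C7.

What remains to look at is the closure of the four-membered ring at the sulfur-bearing carbon, close to the product end: 98% into the stretch of the path in which the bonds change, the electronic energy at B3LYP-D3(BJ)/def2-SVP in the gas phase stands at 25.1 kcal/mol below the complex of the two partners; C9-C4 is 1.74 Å long (bond order 0.86), C2-C7 is 1.49 Å long (1.00). For the shape of the whole path, the blind forecast that the path would run in two stages holds: the path runs in two stages through a single transition state, with no minimum between them.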